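The ring of atoms in which the bonds change lies inside this labelled reaction: `N[C:7]1([NH2:5])C[CH:1]1[CH:9]=[CH2:6]>>[H]/[N:5]=[C:7](/N)C/[CH:1]=[CH:9]/[CH3:6]`. The bonds that change in this step: a carbon-hydrogen bond forms, a carbon-carbon bond breaks, a hydrogen-nitrogen bond breaks, a carbon-carbon single bond becomes a double bond, a carbon-nitrogen single bond becomes a double bond and a carbon-carbon double bond becomes a single bond; the members of its class, steps that start from one molecule, drawn from two public data sets and recomputed here, share this pattern. The class takes in which changing bonds share an atom and leaves out all else in a structure; in size the members go up to 10 non-hydrogen atoms.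

Which atoms make up that ring? At the saddle point the reacting atoms form a ring of six atoms: H5, N5, C7, C1, C9 and C6.

What does the reactant hold at these atoms? It is a cyclopropane: C7, C1 and one methylene carbon make up the three-membered ring. C7 carries two amino groups. N5 is the nitrogen of one of them, and H5 is one of its two hydrogens. C1 carries one hydrogen and a vinyl group, in which C9 bears one hydrogen and C6 is the methylene end with two hydrogens.

Which bonds change between the named atoms? N5-H5 breaks and C6-H5 forms. C7-C1 breaks, and the three-membered ring opens there. C7-N5 rises to a double bond. C1-C9 rises to a double bond, and C9-C6 drops to a single bond.

What is new in the product? It is an open chain with double bonds at C7-N5 and C1-C9. N5 bears one hydrogen, C7 bears N5, the amino group and the methylene carbon that links it to C1, and C6 is now a methyl group.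

Both barriers count from the minimum at the reactant end of the path, at B3LYP-D3(BJ)/def2-SVP, with geometries and harmonic frequencies of that level, as an ideal gas at 298.15 K and 1 atm; in this class one molecule passes through the saddle point. Zero-point energy, thermal enthalpy and entropy all change on the way up; the first two changes, and minus the temperature times the third, make the electronic barrier a free energy of activation. In free energy the barrier of this step reads 28.9 kcal/mol, in electronic energy 31.2 kcal/mol: they differ by the correction, -2.3 kcal/mol. Counted over 44 of the class's steps, the correction has a median of -4.2 kcal/mol; the middle four fifths reach from -5.0 kcal/mol to -2.7 kcal/mol; the step told here lies over that range. Taking 4.2 kcal/mol off the electronic barrier of each of these steps gave the one in free energy to within 1.5 kcal/mol in at least four cases in five: the margin to keep. Here: 31.2 kcal/mol less 4.2 kcal/mol leaves 27.0 kcal/mol, against 28.9 kcal/mol computed: 1.9 kcal/mol apart, outside the margin. On the same geometries the more reliable ωB97M-V/def2-TZVP gives this step an electronic barrier of 40.4 kcal/mol.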